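In `CN(C)C(=O)c1ccc[n:7]c1` the ring nitrogen N7 carries no substituent, and both of its ring neighbours are carbons. The ring has six atoms. A dimethylamide group stands on the ring carbon next but one to N7. In `C#C[CH2:4][Br:2]` C4 is a methylene carbon with Br2 on one side and the alkyne on the other. The triple bond therefore sits directly next to the carbon that reacts. The step as drawn is `CN(C)C(=O)c1ccc[n:7]c1.C#C[CH2:4][Br:2]>>C#C[CH2:4][n+:7]1cccc(C(=O)N(C)C)c1.[Br-:2]`. N7-C4 forms and C4-Br2 breaks. N7 carries a formal positive charge on the right-hand side, and Br2 stands there as bromide. The alkyne and the dimethylamide group stay as drawn.

The step drawn here, read from left to right, is a Menshutkin-type alkylation of an azine at nitrogen by an alkyl halide.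

The forecaster reasoned that the amide carbonyl would draw on the ring by induction and conjugation. The lone pair on N7 should then be less available, which would make the attack on C4 harder. The triple bond next to C4 should ease the displacement, and bromide should leave readily. Charge developing at the transition state should gain from the polar medium, which would lower the barrier. The forecaster pictured one backside displacement with no intermediate, so the path would run in one stage. The forecaster argued that N7-C4 would change earlier and that C4-Br2 would complete its breaking afterward. The forecaster judged that charge separation would be complete only in the product. The forecaster concluded that the transition state would be central.

The path can now be followed from the reactant end. The level is B3LYP-D3(BJ)/ma-def2-SVP (with p functions on hydrogen) in a conductor-like polarizable continuum model of acetonitrile and the energies are given in electronic energy, unless something else is named; a barrier is counted from the complex of the two partners; the geometries were optimised in that medium too. Charges are IAO charges and bond orders are Wiberg bond orders in the IAO basis. The calculation follows N7, C4 and Br2 along the path: at 3% of the stretch of the path in which the bonds change the electronic energy at B3LYP-D3(BJ)/ma-def2-SVP (with p functions on hydrogen) in a conductor-like polarizable continuum model of acetonitrile is 4.2 kcal/mol above the complex of the two partners, with N7-C4 at 2.63 Å (bond order 0.04), C4-Br2 at 2.09 Å (0.86). The blind forecast that the path would run in one stage holds: the path has a single stage.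

Where does the transition state lie? The transition state lies at 44% of the stretch of the path in which the bonds change. The blind forecast that the transition state would be central holds: the two forming and breaking bonds have made 41% of their change in bond order at the transition state, on average: by that measure (under 40% early, over 60% late) it is central; where it lies on the way, in per cent of the stretch, is another measure.

How high is the barrier at that transition state? The calculation gives a barrier in electronic energy above the complex of the two partners at ωB97M-V/def2-TZVP//B3LYP-D3(BJ)/ma-def2-SVP (with p functions on hydrogen) in a conductor-like polarizable continuum model of acetonitrile that comes to 18.7 kcal/mol. The path's own profile has a barrier in electronic energy above the complex of the two partners at B3LYP-D3(BJ)/ma-def2-SVP (with p functions on hydrogen) in a conductor-like polarizable continuum model of acetonitrile that comes to 11.9 kcal/mol. The blind forecast of 21.0 kcal/mol for the barrier in electronic energy above the complex of the two partners at B3LYP-D3(BJ)/ma-def2-SVP (with p functions on hydrogen) in a conductor-like polarizable continuum model of acetonitrile was 9.1 kcal/mol too high. On the sequence of the two bonds, the blind forecast that N7-C4 would change before C4-Br2 along the path stays open: the calculation does not settle it.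

Then, for N7-C4 and C4-Br2, at 95% of the stretch of the path in which the bonds change the electronic energy at B3LYP-D3(BJ)/ma-def2-SVP (with p functions on hydrogen) in a conductor-like polarizable continuum model of acetonitrile is 8.1 kcal/mol below the complex of the two partners, with N7-C4 at 1.65 Å (bond order 0.82), C4-Br2 at 3.03 Å (0.04). The point at 95% of that stretch is not the path's end: its energy stands 12.4 kcal/mol above the minimum at the product end of the path. The step has a reaction energy of -20.5 kcal/mol in electronic energy between the minima at the two ends of the path at B3LYP-D3(BJ)/ma-def2-SVP (with p functions on hydrogen) in a conductor-like polarizable continuum model of acetonitrile.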